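Six atoms make up the ring in which the bonds change, and the reaction as drawn names them: `FC(F)(F)[C:2]([CH:9]=[CH2:1])=[CH2:8].CC/[CH:7]=[N:3]/C>>CC[C@@H:7]1[CH2:1][CH:9]=[C:2](C(F)(F)F)[CH2:8][N:3]1C`. Going round the ring, they are C1, C9, C2 and C8 of the diene, then N3 and C7 of the imine `CC/[CH:7]=[N:3]/C`. C1 joins C7 and C8 joins N3, so two bonds form and the ring closes. C9-C2 rises to a double bond, while C1-C9, C2-C8 and C7-N3 each drop to a single bond.

What is changed between the two members? The group on C2: the trifluoromethyl member starts from `[CH2:1]=[CH:9][C:2](=[CH2:8])C(F)(F)F`, the bromo member from `[CH2:1]=[CH:9][C:2](=[CH2:8])Br`, and the imine stays the same. C2 lies in the ring and forms neither of the new bonds. It is bonded to C8, one end of C8-N3, while C1, the other end of the diene, sits two bonds away from C2. Open so far: how high is each barrier, how far has each new bond come, and what charge sits on the atoms that bond?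

What does the swap do to the barrier? Unless something else is named, barriers are counted from the separated molecules and given in electronic energy, in the gas phase, at ωB97M-V/def2-TZVP//B3LYP-D3(BJ)/def2-SVP. Each member's transition state is the endo one; the exo paths are not compared here. In the calculation, going from the bromo member to the trifluoromethyl member lowers the barrier in electronic energy above the separated molecules at ωB97M-V/def2-TZVP//B3LYP-D3(BJ)/def2-SVP in the gas phase by 3.8 kcal/mol, from 26.6 kcal/mol to 22.8 kcal/mol.

What differs at the transition state? The charges are IAO charges and the bond orders are of Wiberg's kind, in the IAO basis, at B3LYP-D3(BJ)/def2-SVP. The ring atom bonded to the carbon that bears the group is C8, and the bond to ask about at this point is C8-N3. How far has it come? The share of its change in bond order that C8-N3 has made at the transition state of the bromo member, 45%, is smaller than that at the transition state of the trifluoromethyl member, 51%.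

At the other end of the diene stands C1-C7. How far has this bond come? The share of its change in bond order that C1-C7 has made at the transition state of the trifluoromethyl member, 24%, is smaller than that at the transition state of the bromo member, 36%. Within the trifluoromethyl member, the two new bonds can be set side by side: at the transition state of the trifluoromethyl member, C8-N3 is further along than C1-C7.

Where on the path does each transition state stand? The transition state of the trifluoromethyl member is early, and the transition state of the bromo member is central.

What charge sits on the bonding atoms? At the two ends of C8-N3, the charge on C8 at the transition state of the bromo member, -0.19 e, is more negative than that at the transition state of the trifluoromethyl member, -0.16 e, and the charge on N3 at the transition state of the trifluoromethyl member, -0.20 e, is more positive than that at the transition state of the bromo member, -0.25 e. At the two ends of C1-C7, the charge on C1 at the transition state of the trifluoromethyl member, -0.34 e, is more negative than that at the transition state of the bromo member, -0.31 e, and the charge on C7 at the transition state of the bromo member, 0.03 e, and that at the transition state of the trifluoromethyl member, 0.05 e, are about the same.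

Where does the step end? Both members arrive at the closed ring, and the reaction energy in electronic energy between the separate, relaxed molecules of the two sides at ωB97M-V/def2-TZVP//B3LYP-D3(BJ)/def2-SVP in the gas phase for the trifluoromethyl member, -35.7 kcal/mol, is lower than that for the bromo member, -34.1 kcal/mol.

The barriers can also be read at the level of the geometries: the barrier in electronic energy above the separated molecules at B3LYP-D3(BJ)/def2-SVP in the gas phase for the trifluoromethyl member, 16.4 kcal/mol, is lower than that for the bromo member, 20.6 kcal/mol.

Does the barrier go along with the progress of C1-C7 at the transition state?

In this pair the lower barrier in electronic energy above the separated molecules at ωB97M-V/def2-TZVP//B3LYP-D3(BJ)/def2-SVP in the gas phase goes with the smaller share of its change in bond order that C1-C7 has made at the transition state.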